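How high is the climb from this open chain to its ring, and how far has the new bond come at the top of it? The step as drawn is `CC(C)O[C:8](=[CH2:5])[N-:7][N+:9]#[C:3]c1ccccc1>>CC(C)O[C:8]1=[N:7][N:9]=[C:3](c2ccccc2)[CH2:5]1`. As drawn, from left to right, this step is a 1,5-electrocyclisation of an N-vinyl nitrile imine.

Start with what the drawing gives. C5 is a methylene end, doubly bonded to C8. C8 also carries the isopropoxy group and N7, which bears the formal negative charge. N7 is joined to N9, which bears the formal positive charge, and N9 is triple-bonded to C3, the carbon with the phenyl ring. The two ends of the chain have to meet. C3-C5 forms, and that is the one new bond. As drawn, C8-C5 drops to a single bond, N7-C8 rises to a double bond, and C3-N9 goes from triple to double. The product holds a five-membered ring.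

What is open? How close are the two carbons at the saddle point, and how much of the rest of the rearrangement has happened there? Does charge pass from C5 to C3 on the way?

The optimised saddle point has C3-C5 at 2.49 Å at the transition state, and the path closes with C3-C5 at 1.51 Å at the product end of the path. The bond orders are of Wiberg's kind, in the IAO basis and the charges are IAO charges, at B3LYP-D3(BJ)/def2-SVP. C3-C5 stands at 24% of its change in bond order at the transition state. The structure at the saddle point carries C3-C5 with a bond order of 0.28, C8-C5 with a bond order of 1.49 and N7-C8 with a bond order of 1.23. The nitrogen end of the chain has C3-N9 with a bond order of 2.01 and N7-N9 with a bond order of 1.36. This is an early transition state. Is there a pause anywhere on the way? Along the path the bonds change in one stage.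

Now the charge question. The methylene end has a charge of -0.44 e on C5 at the reactant end of the path and a charge of -0.43 e on C5 at the transition state. Its partner carbon has a charge of 0.06 e on C3 at the reactant end of the path and a charge of 0.05 e on C3 at the transition state.

That leaves the energy. Unless something else is named, an energy here is an electronic energy with zero-point energy at PBE0-D3(BJ)/def2-TZVP on geometries from B3LYP-D3(BJ)/def2-SVP in the gas phase, and a barrier is counted from the minimum at the reactant end of the path. The climb comes out as a barrier of 12.7 kcal/mol in electronic energy with zero-point energy above the minimum at the reactant end of the path at PBE0-D3(BJ)/def2-TZVP//B3LYP-D3(BJ)/def2-SVP in the gas phase. What does a solvent do to it? Going from the gas phase to the SMD (solvation model based on density) continuum model of acetonitrile at B3LYP-D3(BJ)/def2-SVP, in electronic energy, moves the barrier, counted from the reactant at its lowest located minimum, by 0.8 kcal/mol, which counts as about the same. And where does the step end? The ring closes with a reaction energy of -49.5 kcal/mol in electronic energy with zero-point energy between the minima at the two ends of the path at PBE0-D3(BJ)/def2-TZVP//B3LYP-D3(BJ)/def2-SVP in the gas phase.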